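`COc1cccc([C:4](=[CH2:6])[CH2:1][Se@@:3](C)=[O:5])c1>>COc1cccc([C:4]([CH2:6][O:5][Se:3]C)=[CH2:1])c1`

`CC(C)(C)O[C:4](=[CH2:6])[CH2:1][Se@@:3](C)=[O:5]>>CC(C)(C)O[C:4]([CH2:6][O:5][Se:3]C)=[CH2:1]`

The two reactions shown share their class: either one, taken from left to right as drawn, is a [2,3]-sigmatropic rearrangement of an allylic sulfoxide or selenoxide (the Mislow-Evans type).

Both reactions are built on the same three-carbon chain, C1, C4 and C6, with a selenium atom, Se3, carrying a methyl group. On the left-hand side of each, Se3 stands on C1 and has a double bond to the oxygen O5, C1 is joined to C4 by a single bond, and C6 is an end methylene double-bonded to C4. On the right-hand side of each, C1 is the end methylene and the chain ends at C6 in an oxygen-selenium link, with O5 between C6 and Se3. The right-hand side has one new bond, C6-O5, and C1-Se3 is lost. C4-C1 rises to a double bond, C6-C4 drops to a single bond, and Se3-O5 drops to a single bond. The one group that is changed stands on C4: the 3-methoxyphenyl member has its aryl ring there, attached through a ring carbon, and the tert-butoxy member has its tert-butoxy group there, attached through the ether oxygen. On both sides of each reaction, that group sits directly on C4, an atom whose bonds to C1 and C6 change.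

Lower means further towards the negative; at 1.0 kcal/mol or less apart, two reaction energies are too close to call; the same structures, optimised at B3LYP-D3(BJ)/def2-SVP, are used for both kinds of energy, and the harmonic frequencies come from that level; one definition serves both members: right-hand side less left-hand side, taken between the reactant and the product, each at its lowest located minimum; neither the level nor the medium changes: each number is a reaction energy at B3LYP-D3(BJ)/def2-SVP in the gas phase; the conditions behind a free energy are an ideal gas at 1 atm for each molecule, and 298.15 K.

The 3-methoxyphenyl member's reaction energy in electronic energy amounts to -14.7 kcal/mol, the tert-butoxy member's to -16.8 kcal/mol; the difference comes to 2.1 kcal/mol, and the lower value belongs to the tert-butoxy member.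

The reaction energies in free energy are -14.9 kcal/mol (the 3-methoxyphenyl member) and -16.3 kcal/mol (the tert-butoxy member); the difference comes to 1.4 kcal/mol, and the lower value belongs to the tert-butoxy member.

Subtracting the 3-methoxyphenyl member's reaction energy from the tert-butoxy member's gives the energy of a formal exchange: the tert-butoxy member's reaction forwards, the 3-methoxyphenyl member's backwards.

From electronic energy to free energy, -0.2 kcal/mol is the shift of the 3-methoxyphenyl member's reaction energy and +0.5 kcal/mol that of the tert-butoxy member's: the difference goes from -2.1 kcal/mol to -1.4 kcal/mol, a change of 0.7 kcal/mol.

In this class, where 66 pairs of 59 reactions are counted, one reaction energy shifts by 0.5 kcal/mol and a pair's difference by 0.5 kcal/mol (median sizes); in eight pairs out of ten the difference changes by 0.9 kcal/mol at most; a lower member can be named in electronic energy in 39 pairs: in free energy the same member is lower in 33, the other in none, and the call is too close in 6; this pair is one of the pairs counted for the class.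

On a further pair from this class, estimate the difference in free energy by the one in electronic energy; eight times out of ten the two lie within 0.9 kcal/mol; the ranking is kept in 33 of 39 ranked pairs; for a single reaction energy the median shift, 0.5 kcal/mol, is not above the 0.5 kcal/mol by which a difference changes; what is measured is the change of the kind of energy, not the error of the harmonic treatment.

Held against that rule, this pair's difference changes by 0.7 kcal/mol, within the rule's 0.9 kcal/mol; the ranking is the same both times: the tert-butoxy member lies lower in electronic energy and in free energy.

How often such an estimate holds was counted on some computed cases of the class; for further cases it may hold less often.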